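`CO[C:6]([C:8](C)=[CH2:3])=[CH2:9].[CH2:4]=[O:5]>>CO[C:6]1=[C:8](C)[CH2:3][CH2:4][O:5][CH2:9]1`

`CC[C:6]([C:8](C)=[CH2:3])=[CH2:9].[CH2:4]=[O:5]>>CC[C:6]1=[C:8](C)[CH2:3][CH2:4][O:5][CH2:9]1`

Each of the two reactions drawn here, read from left to right, is a hetero-Diels-Alder reaction of a diene with a heterodienophile.

The single change between the two structures is the group on C6: the methoxy member carries a methoxy group there, the ethyl member an ethyl group. Everything else is shared. In each reaction the diene has its double bonds at C3-C8 and C6-C9, linked through C8-C6, with a methyl group on C8. Its partner is formaldehyde, with carbon C4 doubly bonded to oxygen O5. Two bonds form in both reactions: C3-C4 and C9-O5. C3-C8, C6-C9 and C4-O5 each drop to a single bond, and C8-C6 rises to a double bond. The changed group sits on C6, an atom that takes no new partner; C6 stands next to C9, the diene end that bonds to O5. Each product is a six-membered ring of C3, C4, O5, C9, C6 and C8, with its one double bond between C8 and C6, the methyl group on C8 and the methoxy or ethyl group on C6.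

Each structure is optimised at B3LYP-D3(BJ)/def2-SVP, and the harmonic frequencies are computed on it at the same level; for either member a barrier is the height above the separated molecules; every barrier below is computed at B3LYP-D3(BJ)/def2-SVP in the gas phase; a gap is called only where it is larger than 1.0 kcal/mol; 298.15 K and 1 atm, ideal gas, are the conditions of the free energies; at the saddle point the two molecules move as one: of two molecules' translation and rotation only one molecule's is left, and the free energy counts that loss where the electronic energy does not.

For the methoxy member the barrier in electronic energy is 19.3 kcal/mol, for the ethyl member it is 16.0 kcal/mol; the gap is 3.3 kcal/mol, and the lower barrier is the ethyl member's.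

The methoxy member's barrier stands at 32.9 kcal/mol and the ethyl member's at 29.6 kcal/mol in free energy: the ethyl member has the lower barrier, by 3.3 kcal/mol.

Between electronic energy and free energy the two barriers move by +13.6 kcal/mol (the methoxy member) and +13.6 kcal/mol (the ethyl member): taken as the ethyl member's barrier less the methoxy member's, the gap is -3.3 kcal/mol before the change and after, the same to the tenth.

Over 509 counted pairs, made of 516 reactions of this class, barriers move by 15.2 kcal/mol in the median, gaps by 0.4 kcal/mol, each taken without its sign; in eight of ten pairs the gap moves by 0.7 kcal/mol at most; where the gap is called in electronic energy, in 357 pairs, the order holds in free energy in 325, turns in none and is too close to call in 32; this pair is one of those counted.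

With a further pair of the class in view, the gap in free energy is usually found within 0.7 kcal/mol of the gap in electronic energy; against a gap's 0.4 kcal/mol, a barrier's own median move is 15.2 kcal/mol: twice as much or more; these numbers are on the change of the kind of energy alone, not on how true the harmonic treatment is.

With 0.0 kcal/mol, the move of this pair's gap lies within the allowance of 0.7 kcal/mol; and the order stands: the lower barrier is the ethyl member's in electronic energy and in free energy.

How often such an estimate holds was counted on some computed cases of the class; for further cases it may hold less often.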